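`O=[C:8]=[CH:3]Cl.ClC=[C:9]=[O:5]`

Start with the bonds, class. Two bonds have to be made: C3-C9 forms and C8-O5 forms. Nothing on the list is marked as breaking. What happens to the old double bonds? C3-C8 drops to a single bond, and C9-O5 drops to a single bond as well.

Now look at who brings what. You have two copies of one molecule, `O=C=CCl`, and they play different parts. One copy, `O=[C:8]=[CH:3]Cl`, offers its carbon-carbon double bond, the carbonyl carbon C8 and the chlorine-bearing carbon C3. The other copy, `ClC=[C:9]=[O:5]`, offers its carbon-oxygen double bond, C9 and O5, and keeps its own carbon-carbon double bond untouched. Join C3 to C9 and C8 to O5 and you close a ring. How many atoms are in it? Count them in the product `O=[C:8]1[O:5]/[C:9](=C/Cl)[C@@H:3]1Cl`: four, namely three carbons and one oxygen. The carbonyl oxygen on C8 stays outside the ring, and so does the chlorinated double bond on C9.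

Where were the structures found? The saddle point and the minima on both sides of it were optimised at B3LYP-D3(BJ)/def2-SVP; each other level you will meet is a single point on those structures.

That leaves the open questions. How high is the barrier? What does each of the other levels make of it? One convention before any energy: what follows is electronic energy at B3LYP-D3(BJ)/def2-SVP in the gas phase wherever nothing else is named, with each barrier counted from the separated molecules.

For the step at the geometry's own level, you get a barrier in electronic energy above the separated molecules at B3LYP-D3(BJ)/def2-SVP in the gas phase that comes to 13.7 kcal/mol. What lies on the product side? There the calculation gives a reaction energy of -37.3 kcal/mol in electronic energy between the separate, relaxed molecules of the two sides at B3LYP-D3(BJ)/def2-SVP in the gas phase.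

Take the other levels one by one. The next one yields a barrier in electronic energy above the separated molecules at M06-2X/def2-TZVP//B3LYP-D3(BJ)/def2-SVP in the gas phase that comes to 17.0 kcal/mol. As for the shift, in electronic energy in the gas phase, the change from B3LYP-D3(BJ)/def2-SVP to M06-2X/def2-TZVP//B3LYP-D3(BJ)/def2-SVP raises the barrier, counted from the separated molecules, by 3.4 kcal/mol. With it comes a reaction energy of -36.0 kcal/mol in electronic energy between the separate, relaxed molecules of the two sides at M06-2X/def2-TZVP//B3LYP-D3(BJ)/def2-SVP in the gas phase.

Now the remaining level. It returns a barrier in electronic energy above the separated molecules at ωB97X-D/def2-SVP//B3LYP-D3(BJ)/def2-SVP in the gas phase that comes to 17.1 kcal/mol, and beside it stands a reaction energy of -41.3 kcal/mol in electronic energy between the separate, relaxed molecules of the two sides at ωB97X-D/def2-SVP//B3LYP-D3(BJ)/def2-SVP in the gas phase. And the shift? In electronic energy in the gas phase, the change from B3LYP-D3(BJ)/def2-SVP to ωB97X-D/def2-SVP//B3LYP-D3(BJ)/def2-SVP raises the barrier, counted from the separated molecules, by 3.4 kcal/mol.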